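`[H]/[C-:2]=[NH+:7]/[C:8](=O)CC(N)O`

Look at the ring of three atoms in which everything happens at the saddle point: C2, N7 and C8. You start from `[H]/[C-:2]=[NH+:7]/[C:8](=O)CC(N)O`. Read it slowly. C2 carries a hydrogen and a formal negative charge, N7 carries a hydrogen and a formal positive charge, and N7 is the atom that holds the acyl carbon C8. The rest of the chain, with its amino and hydroxyl groups, hangs on C8 through a methylene group and keeps all its bonds.

What has to happen to reach `[H]/[N:7]=[CH:2]/[C:8](=O)CC(N)O`? The acyl carbon changes its partner. C8-N7 breaks and C8-C2 forms, all in the same step. In the product both formal charges are gone, C2 holds the acyl group, and N7 keeps only its hydrogen and its double bond to C2. The whole change written out is `[H]/[C-:2]=[NH+:7]/[C:8](=O)CC(N)O>>[H]/[N:7]=[CH:2]/[C:8](=O)CC(N)O`.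

Where were the structures found? The saddle point and the minima on both sides of it were optimised at B3LYP-D3(BJ)/def2-SVP, and the other levels are single points on those structures. Before you meet any energy, take note of the convention: what follows is electronic energy at B3LYP-D3(BJ)/def2-SVP in the gas phase wherever nothing else is named, with each barrier counted from the minimum at the reactant end of the path.

Now the questions you want to carry with you. How much does the barrier of this acyl shift move when you change the level? Which way does it go each time?

Take the change in the name that comes closest to home, dropping the dispersion term. The calculation finds that, set against B3LYP-D3(BJ)/def2-SVP, B3LYP/def2-SVP//B3LYP-D3(BJ)/def2-SVP moves the barrier, counted from the minimum at the reactant end of the path, by 0.1 kcal/mol, which counts as about the same, both in electronic energy in the gas phase.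

Next you go to another level with a triple-zeta basis set. Here the calculation finds that, set against B3LYP-D3(BJ)/def2-SVP, M06-2X/def2-TZVP//B3LYP-D3(BJ)/def2-SVP moves the barrier, counted from the minimum at the reactant end of the path, by 0.3 kcal/mol, which counts as about the same, both in electronic energy in the gas phase.

And the remaining level? For that one, set against B3LYP-D3(BJ)/def2-SVP, ωB97M-V/def2-TZVP//B3LYP-D3(BJ)/def2-SVP raises the barrier, counted from the minimum at the reactant end of the path, by 1.1 kcal/mol, both in electronic energy in the gas phase.

You have the shifts; how high is the barrier itself in each case? In the same order of levels, the calculation gives this result: the barrier in electronic energy above the minimum at the reactant end of the path in the gas phase, always with the saddle point and the minima on both sides as optimised at B3LYP-D3(BJ)/def2-SVP, comes to 27.5 kcal/mol at B3LYP-D3(BJ)/def2-SVP, 27.4 kcal/mol at B3LYP/def2-SVP, 27.2 kcal/mol at M06-2X/def2-TZVP and 28.6 kcal/mol at ωB97M-V/def2-TZVP.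

What about the energy from one end of the path to the other? At the level of the geometries the calculation gives a -32.3 kcal/mol reaction energy in electronic energy between the minima at the two ends of the path at B3LYP-D3(BJ)/def2-SVP in the gas phase. With the dispersion term left off it gives a -32.2 kcal/mol reaction energy in electronic energy between the minima at the two ends of the path at B3LYP/def2-SVP//B3LYP-D3(BJ)/def2-SVP in the gas phase. Going on along the list, you find a -31.3 kcal/mol reaction energy in electronic energy between the minima at the two ends of the path at M06-2X/def2-TZVP//B3LYP-D3(BJ)/def2-SVP in the gas phase. The list closes with a -31.1 kcal/mol reaction energy in electronic energy between the minima at the two ends of the path at ωB97M-V/def2-TZVP//B3LYP-D3(BJ)/def2-SVP in the gas phase.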